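Put yourself where the forecaster stood. It could see the two structures, the bonds that change, the level and the medium. It could see no number of the calculation: no energy, no length, no bond order. You start from the same place, so look at the step as drawn: `C[S@@:3](=[O:6])[CH2:2]/[CH:5]=[CH:7]/c1cccc(F)c1>>C[S:3][O:6][C@@H:7](c1cccc(F)c1)[CH:5]=[CH2:2]`. The step drawn here, read from left to right, is a [2,3]-sigmatropic rearrangement of an allylic sulfoxide or selenoxide (the Mislow-Evans type).

What can you read off the drawing? On the left, S3 carries a methyl group and is double-bonded to O6. S3 is also joined to the methylene carbon C2. C2 is attached to C5, C5 is double-bonded to C7, and C7 bears a phenyl ring with a fluorine at a meta position. On the right, O6 sits between S3 and C7, and C2 has become the end of a terminal alkene. Which bonds must change? C7-O6 forms and C2-S3 breaks. C5-C2 rises to a double bond, C7-C5 drops to a single bond, and S3-O6 drops to a single bond.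

How high should the barrier be? The forecaster reasoned that the sulfur-carbon bond was weak and that the oxygen was nucleophilic. It expected the step to go fairly easily on those two counts. The aryl ring on C7 would give up its conjugation with the alkene, and that loss should push the barrier up a little. The same ring should also ease the forming side at C7 by carrying any charge or radical character. From all this the forecaster guessed one figure for the barrier.

And the shape of the saddle point? The forecaster pictured a cyclic transition state of five atoms: S3, O6, C7, C5 and C2. It pictured C2-S3 as stretched beyond a normal sulfur-carbon bond, and it pictured C7-O6 as still open compared with its final length. It guessed one distance for each of these two bonds. The forecaster concluded that a balanced cyclic array would make the transition state central.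

Now open the calculation. What follows is enthalpy at ωB97M-V/def2-TZVP on geometries from B3LYP-D3(BJ)/def2-SVP in the gas phase, with each barrier counted from the reactant at its lowest located minimum, wherever nothing else is named. Begin with the two ends of the path, where the step carries a 3.2 kcal/mol reaction energy at ωB97M-V/def2-TZVP//B3LYP-D3(BJ)/def2-SVP in the gas phase, in enthalpy, between the reactant and the product, each at its lowest located minimum.

How high is the barrier, level by level? The barrier in enthalpy above the reactant at its lowest located minimum in the gas phase, always with the saddle point and the minima on both sides as optimised at B3LYP-D3(BJ)/def2-SVP, comes to 11.1 kcal/mol at B3LYP-D3(BJ)/def2-SVP, 18.2 kcal/mol at M06-2X/6-311+G(d,p), 15.0 kcal/mol at PBE0-D3(BJ)/def2-SVP, 21.9 kcal/mol at PBE0-D3(BJ)/def2-TZVP and 24.0 kcal/mol at ωB97M-V/def2-TZVP. The blind forecast of 23.0 kcal/mol for the barrier in enthalpy above the reactant at its lowest located minimum at ωB97M-V/def2-TZVP//B3LYP-D3(BJ)/def2-SVP in the gas phase turned out 1.0 kcal/mol too low, which counts as a hit.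

Turn next to the geometry, and take the forming bond. It finishes with C7-O6 at 1.43 Å at the product end of the path. The optimised structure has C7-O6 at 2.05 Å at the transition state. The forecast of 2.08 Å for C7-O6 turned out 0.03 Å too long, which counts as a hit.

What about the breaking bond? It sets out with C2-S3 at 1.90 Å at the reactant end of the path. The calculation then has C2-S3 at 2.59 Å at the transition state. The forecast of 2.42 Å for C2-S3 turned out 0.17 Å too short.

Distances are one measure of a bond, and bond orders are another. By bond order is meant the Wiberg bond order in the IAO basis, by charge the IAO charge, at B3LYP-D3(BJ)/def2-SVP. The two bonds named in the drawing come out with C7-O6 with a bond order of 0.36 at the transition state and C2-S3 with a bond order of 0.27. Around the ring, you also find C5-C2 with a bond order of 1.57, C7-C5 with a bond order of 1.35 and S3-O6 with a bond order of 1.15.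

Where does the charge sit? The path opens with 1.03 e on S3 at the reactant end of the path and -0.86 e on O6. Next come 0.63 e on S3 at the transition state and -0.68 e on O6.

How far has each bond come? C7-O6 stands at 37% of its change in bond order, and C2-S3 stands at 66% of its change in bond order. As for the sequence, along the path C2-S3 changes before C7-O6, and C2-S3 is further along than C7-O6 at the transition state. The path has a single stage. On average the two forming and breaking bonds stand at 51% of their change in bond order at the transition state, with a synchronicity of 0.72 at the transition state. The blind forecast that the transition state would be central holds: the transition state is central.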